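Picture what the forecaster had in front of it: two drawn molecules, the list of bonds that change, and the question. It had no geometry, no energy and no orbital. You are in the same position for the next minute. To fix the names, partner A is `[CH2:7]=[CH:1]/[CH:6]=[CH:8]/C`, which bears C1, C6, C7 and C8, and partner B is `O=C1C=CC(=O)[C:2](F)=[CH:3]1`, which bears C2 and C3. Read the drawing with me. C8 carries a methyl group, C7 is a methylene end, C2 carries the fluorine, and C3 carries a hydrogen. Two new bonds close the ring: C7-C3 forms and C8-C2 forms. The reacting atoms make a ring of six at the endo transition state.

How did the reasoning go from there? The forecaster reasoned that the methyl group on C8 pushes electron density toward C7. It thought that the fluorine on C2 leaves C3 as the more electron-deficient end of the quinone double bond, a premise that is probably the wrong way round, since fluorine withdraws electron density from its own carbon and donates π density toward C3. From that premise the forecaster concluded that C7 and C3 are the best electronic pair, so it expected a tighter contact there. The other contact joins the two substituted carbons, and the forecaster expected it to stay longer. For the barrier, the forecaster argued that two carbonyl groups and a fluorine should pull the acceptor orbital of the quinone down. It thought that the methyl group should push the donor orbital of the diene up a little, so it expected a value somewhat below the middle of the usual range. Both new bonds were expected to be long at the saddle point of a reaction that should release energy, and the forecaster inferred that the transition state would lie early.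

Now to the optimised saddle point, one contact at a time. Between the methylene end and the hydrogen-bearing quinone carbon it has a C7-C3 distance of 1.97 Å at the transition state. On this length, the forecast of 2.15 Å for C7-C3 came out 0.18 Å too long. And the contact of the two substituted carbons? There the structure shows a C8-C2 distance of 2.60 Å. The forecast of 2.50 Å for C8-C2 came out 0.10 Å too short, which counts as a hit.

How far have the two bonds come? A word on definitions before that: by bond order is meant the Wiberg bond order in the IAO basis, by charge the IAO charge, at B3LYP-D3(BJ)/def2-SVP. In these terms, C7-C3 stands at 50% of its change in bond order at the transition state, while C8-C2 stands at 19% of its change in bond order. Over the pair, the two forming bonds have made 34% of their change in bond order on average. As to where the saddle point lies on the path, the blind forecast that the transition state would be early holds: this is an early transition state.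

What remains is the height. The convention comes before the number: what follows is electronic energy at ωB97M-V/def2-TZVP on geometries from B3LYP-D3(BJ)/def2-SVP in the gas phase wherever nothing else is named, with each barrier counted from the separated molecules. The calculation arrives at a barrier in electronic energy above the separated molecules at ωB97M-V/def2-TZVP//B3LYP-D3(BJ)/def2-SVP in the gas phase that comes to 13.4 kcal/mol. For the height, then: the blind forecast of 14.0 kcal/mol for the barrier in electronic energy above the separated molecules at ωB97M-V/def2-TZVP//B3LYP-D3(BJ)/def2-SVP in the gas phase came out 0.6 kcal/mol too high, which counts as a hit.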